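Let us put the step on the board and read it from left to right: `CO/[C:2](=[N:9]\C)[N-:3][N+:8]#[C:5]C1CCC1>>CO[c:2]1[n:9](C)[c:5](C2CCC2)[n:8][n:3]1`. C2 carries a methoxy group and is bonded to both N3 and N9. N9 carries a methyl group. C5 carries a cyclobutyl ring and is bonded to N8 by a triple bond as drawn. N3 bears the formal negative charge, and N8 the formal positive charge. The step drawn here, read from left to right, is a ring closure of an N-imidoyl nitrile imine to a 4H-1,2,4-triazole. C5-N9 is the new bond. In the same step, C2-N9 drops to a single bond, C5-N8 drops to a double bond and N3-C2 rises to a double bond. The ring in the product has five atoms.

One saddle point stands between these two ends, and now we ask what we mean when we say its barrier. How high is it, counted from where, and in which kind of energy? How far does the number move when we change the level on the same structures, and when a solvent enters? And where does the step end?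

We fix our terms: unless the sentence names something else, read every energy as electronic energy at ωB97M-V/def2-TZVP on geometries from B3LYP-D3(BJ)/def2-SVP in the gas phase and every barrier as measured from the reactant at its lowest located minimum. The ring closure has a barrier of 4.1 kcal/mol above the reactant at its lowest located minimum, in electronic energy at ωB97M-V/def2-TZVP//B3LYP-D3(BJ)/def2-SVP in the gas phase.

Now for the level of theory. Level after level on the same structures (the saddle point and the minima on both sides, from B3LYP-D3(BJ)/def2-SVP), the barrier in electronic energy above the reactant at its lowest located minimum in the gas phase reads 5.9 kcal/mol at B3LYP-D3(BJ)/def2-SVP, 5.1 kcal/mol at B3LYP-D3(BJ)/6-31G(d), 4.9 kcal/mol at B3LYP-D3(BJ)/def2-TZVP, 4.5 kcal/mol at ωB97X-D/6-311+G(d,p) and 4.1 kcal/mol at ωB97M-V/def2-TZVP.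

Next we take the level of the geometries as our reference and step away from it in three moves. On the first move, in electronic energy in the gas phase, the change from B3LYP-D3(BJ)/def2-SVP to B3LYP-D3(BJ)/6-31G(d)//B3LYP-D3(BJ)/def2-SVP moves the barrier, counted from the reactant at its lowest located minimum, by 0.8 kcal/mol: the two values count as about the same. On the second, in electronic energy in the gas phase, the change from B3LYP-D3(BJ)/def2-SVP to B3LYP-D3(BJ)/def2-TZVP//B3LYP-D3(BJ)/def2-SVP moves the barrier, counted from the reactant at its lowest located minimum, by 1.0 kcal/mol: the two values count as about the same. On the third, in electronic energy in the gas phase, the change from B3LYP-D3(BJ)/def2-SVP to ωB97X-D/6-311+G(d,p)//B3LYP-D3(BJ)/def2-SVP lowers the barrier, counted from the reactant at its lowest located minimum, by 1.4 kcal/mol.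

Then the solvent enters, with one solvent under two continuum models. Here the barrier, counted from the reactant at its lowest located minimum, moves by 0.5 kcal/mol on the way from the gas phase into a conductor-like polarizable continuum model of acetonitrile, at B3LYP-D3(BJ)/def2-SVP, in electronic energy: the two values count as about the same. With the second model, the barrier, counted from the reactant at its lowest located minimum, moves by 0.4 kcal/mol on the way from the gas phase into the SMD (solvation model based on density) continuum model of acetonitrile, at B3LYP-D3(BJ)/def2-SVP, in electronic energy: the two values count as about the same. A second solvent comes with its two models too. In the calculation, the barrier, counted from the reactant at its lowest located minimum, moves by 0.3 kcal/mol on the way from the gas phase into a conductor-like polarizable continuum model of toluene, at B3LYP-D3(BJ)/def2-SVP, in electronic energy: the two values count as about the same. Its other model completes the board: the barrier, counted from the reactant at its lowest located minimum, moves by 0.1 kcal/mol on the way from the gas phase into the SMD (solvation model based on density) continuum model of toluene, at B3LYP-D3(BJ)/def2-SVP, in electronic energy: the two values count as about the same.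

Where does the step lead? The step has a reaction energy of -58.8 kcal/mol between the minima at the two ends of the path, in electronic energy at ωB97M-V/def2-TZVP//B3LYP-D3(BJ)/def2-SVP in the gas phase. It also has a reaction energy of -52.6 kcal/mol between the minima at the two ends of the path, in electronic energy at B3LYP-D3(BJ)/def2-SVP in the gas phase.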